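`CC[N+:9](=[CH2:4])[O-:3].CS(=O)(=O)/[N:8]=[CH:7]/C`

Which bonds have to be made and broken at C4, C7, O3 and N8 in `CC[N+:9](=[CH2:4])[O-:3].CS(=O)(=O)/[N:8]=[CH:7]/C>>CC[N:9]1[CH2:4][C@@H:7](C)[N:8](S(C)(=O)=O)[O:3]1`, and what barrier does this step carry? As drawn, from left to right, this step is a 1,3-dipolar cycloaddition of a nitrone to an imine. This way round is one of two ways in which these two partners could add; calculation alone does not settle which way such partners take in an experiment. Two bonds form, C4-C7 and O3-N8, and no bond is drawn as breaking outright. C4-N9 drops to a single bond, and C7-N8 drops to a single bond. The nitrone carries an ethyl group on N9, which holds a formal positive charge; its oxygen O3 holds a formal negative charge, and C4 is a methylene end. The imine carries a methyl group and a hydrogen on C7, and N8 bears a methylsulfonyl group through its sulfur atom. The product has neither formal charge, and N9, C4, C7, N8 and O3 make up a five-membered ring in which O3 is bound to both N8 and N9. C7 is a stereocentre in the product, drawn with one defined configuration, and it is bonded to C4, N8, its methyl group and its hydrogen. Nothing was optimised in a solvent model: the gas-phase geometries are kept, and the energy in such a model is computed on them as they are; as its zero a barrier has the separated molecules; the barriers told here are electronic energies, all at B3LYP-D3(BJ)/def2-SVP. This step's barrier stands at 5.2 kcal/mol in the gas phase and at 6.6 kcal/mol in a conductor-like polarizable continuum model of toluene: a change of +1.4 kcal/mol. Across the 63 steps counted in this class, the median shift of the barrier is +1.9 kcal/mol; eight of ten lie between +1.2 kcal/mol and +2.5 kcal/mol; this step does not belong to those counted and lies within that span; like most steps that carry a note of their own, this step was left out of the count. With a further step of the class in view, its barrier in the gas phase plus 1.9 kcal/mol stands for the one in the conductor-like model of toluene; the margin that goes with the estimate is 0.7 kcal/mol (so far does the span reach from its median); the margin is as wide as the shift scatters in the class and says nothing of a model's accuracy. Taking this step as the case, 5.2 kcal/mol plus 1.9 kcal/mol is 7.1 kcal/mol, and the calculation in the conductor-like model of toluene has 6.6 kcal/mol, and that leaves 0.5 kcal/mol, inside the margin; without the 1.9 kcal/mol of the rule the gap is 1.4 kcal/mol.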